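`C[S:7]C(F)(F)F.Fc1ccc([C:6](=[O:1])[O:4][OH:8])cc1`

The sulfur atom S7 in `CSC(F)(F)F` carries a methyl group and a trifluoromethyl group, each joined to it by a single bond. The peracid `[O:1]=[C:6]([O:4][OH:8])c1ccc(F)cc1` has a benzene ring with a fluorine atom para to the ring position that bears C6. C6 holds a double bond to O1 and a single bond to O4. O4 is linked to O8, and O8 bears H8, so the molecule ends in a chain of two oxygen atoms capped by a hydrogen atom. With labels on the reacting atoms, the reaction reads `C[S:7]C(F)(F)F.Fc1ccc([C:6](=[O:1])[O:4][OH:8])cc1>>C[S@:7](C(F)(F)F)=[O:8].Fc1ccc([C:6]([OH:1])=[O:4])cc1`. As drawn, from left to right, this step is an oxidation of a sulfide or thiophene at sulfur by a peracid.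

Held against each other, the two sides of the reaction show that two bonds form, two break and two change order, all in the same step. Six named atoms take part: S7, O8, H8, O4, C6 and O1. The oxygen atom that passes to sulfur is O8, the outer oxygen of the peracid chain, while O4, the inner one, remains on C6. S7-O8 forms, and O8-O4 breaks. O8 also parts with its hydrogen atom: O8-H8 breaks. H8 is taken up within the same molecule, at the oxygen atom of the carbonyl group, and H8-O1 forms. At C6, the O4-C6 bond rises to a double bond and C6-O1 drops to a single bond. The bonds of the methyl group, the trifluoromethyl group, the ring and the fluorine atom stay as drawn. The sulfur product carries three different groups on S7 and is drawn with one configuration at that atom; the other product is a carboxylic acid on the same fluorinated ring.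

Both barriers count from the separated molecules, at B3LYP-D3(BJ)/def2-SVP, with geometries and harmonic frequencies of that level, as ideal gases at 298.15 K and 1 atm each; in this class two molecules meet at the saddle point. Added here are the changes in zero-point energy and thermal enthalpy and the entropy term, which is minus the temperature times the change in entropy. The barrier goes from 11.9 kcal/mol in electronic energy to 22.4 kcal/mol in free energy: by +10.5 kcal/mol. By itself the entropy term is +11.0 kcal/mol: two molecules that moved freely are one unit at the saddle point, and that motion is now vibration. In the 69 reactions counted for this class the median correction is +10.5 kcal/mol, four in five from +9.8 kcal/mol to +11.9 kcal/mol; here it lies inside that range. Among these reactions a correction of +10.5 kcal/mol brought the electronic barrier to the one in free energy, within a margin of 1.4 kcal/mol, in at least four cases in five. Here: 11.9 kcal/mol plus 10.5 kcal/mol makes 22.4 kcal/mol, against 22.4 kcal/mol computed: 0.0 kcal/mol apart, inside the margin.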